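`[H]/N=[CH:6]\[C:7](O)=[CH:3]/C`

Which bonds have to be made and broken between C3, C6 and H6 when you look at `[H]/N=[CH:6]\[C:7](O)=[CH:3]/C>>C[CH2:3][C:7](O)=[C:6]=N`? What changes in this step is this: a carbon-hydrogen bond forms, a carbon-hydrogen bond breaks, a carbon-carbon single bond becomes a double bond and a carbon-carbon double bond becomes a single bond; the class of this step holds steps that start from one molecule, taken from a public data set and computed anew, that share one pattern of such changes with it. Of a structure only the changing bonds, and which of them have an atom in common, decide on membership; 8 non-hydrogen atoms is the largest member's size.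

Now read the structures with me. The reactant, `[H]/N=[CH:6]\[C:7](O)=[CH:3]/C`, is an open chain of four carbons with a nitrogen at one end and a methyl group at the other. What do you find at C6? A double bond to the nitrogen, which carries one hydrogen, a single bond to C7, and H6. What sits at C7? A hydroxyl group, beside the double bond to C3. And at C3? One hydrogen and the methyl group. You are looking at an imine and an enol joined through C7-C6.

Where does H6 go? It leaves C6 and ends on C3, two carbons that are each bonded to C7 and have no bond to each other. C3-H6 forms, C6-H6 breaks, C7-C6 rises to a double bond and C7-C3 drops to a single bond. At the saddle point the reacting atoms C3, C7, C6 and H6 form a ring of four atoms. What is new in the product, `C[CH2:3][C:7](O)=[C:6]=N`? C6 now bears two double bonds, one to C7 and one to the nitrogen, which makes the molecule a ketenimine, and C3 bears two hydrogens, the former H6 among them, beside its methyl group.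

The geometries come from B3LYP-D3(BJ)/def2-SVP; the barriers, electronic energies in the gas phase, count from the minimum at the reactant end of the path. The barrier of this step: 77.4 kcal/mol at B3LYP-D3(BJ)/def2-SVP; 80.2 kcal/mol at ωB97M-V/def2-TZVP; the move, +2.8 kcal/mol. Its class, 194 steps computed alike, has a median of +2.6 kcal/mol for that change, with eight of ten from +1.6 kcal/mol to +4.5 kcal/mol: this step lies inside that span. In eight of ten or more of these steps the class's median, added to the barrier at B3LYP-D3(BJ)/def2-SVP, gave the barrier at ωB97M-V/def2-TZVP to within 1.9 kcal/mol: on a next step of the class computed alike allow for that much. This step's own barriers, 77.4 kcal/mol at B3LYP-D3(BJ)/def2-SVP and 80.2 kcal/mol at ωB97M-V/def2-TZVP, differ by 2.8 kcal/mol; the sum with the median, 80.0 kcal/mol, is 0.2 kcal/mol off, within the allowance. This step is itself among the 194 steps counted.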